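`CC(C)C[C:9]#[C:6][C@H:4](C)[O:5][S:7]C`

C9-S7 and C4-O5: which of these two bonds has to be made, and which broken, in `CC(C)C[C:9]#[C:6][C@H:4](C)[O:5][S:7]C>>CC(C)C[C:9]([S@:7](C)=[O:5])=[C:6]=[CH:4]C`? The step drawn here, read from left to right, is a [2,3]-sigmatropic rearrangement of a propargylic sulfenate to an allenyl sulfoxide. Start on the left. You have a sulfenate: S7 carries a methyl group and is joined through O5 to C4. C4 carries a hydrogen and a methyl group, and it is a stereocentre as drawn. From C4 the chain runs on to C6, and C6 is triple-bonded to C9, which carries an isobutyl group. Now the right side. You have an allenyl sulfoxide, in which C9, C6 and C4 form a row of two double bonds. What is new there? C9-S7 forms, joining the two ends of the five-atom chain S7, O5, C4, C6, C9. What is gone? C4-O5 breaks, and O5 is now bonded to S7 alone. O5-S7 rises to a double bond, and C6-C4 rises to a double bond. C9-C6, the triple bond of the reactant, is drawn double in the product. On this side C9 bears both the isobutyl group and S7, and S7, bonded to its methyl group, C9 and O5, is the stereocentre drawn. Electronic energies in the gas phase are used throughout; by reaction energy is meant the difference between the reactant and the product, each at its lowest located minimum; both levels are run on one set of geometries, from B3LYP-D3(BJ)/def2-SVP. From M06-2X/def2-TZVP to ωB97M-V/def2-TZVP this step's reaction energy goes from 3.0 kcal/mol to 0.2 kcal/mol; that is a shift of -2.8 kcal/mol. In this class, with 138 steps counted, the median shift is -2.6 kcal/mol, with eight of ten between -3.4 kcal/mol and -1.9 kcal/mol; this step, one of those counted, lies inside that span. For a further step in this class, the reaction energy at ωB97M-V/def2-TZVP is estimated as the one at M06-2X/def2-TZVP less 2.6 kcal/mol, usually to within 0.8 kcal/mol (how far that span reaches from its median); it is the shift's spread that the margin measures: how near either level comes to the true value is another matter. For this step the rule yields 3.0 kcal/mol less 2.6 kcal/mol, that is 0.4 kcal/mol; at ωB97M-V/def2-TZVP the calculation gives 0.2 kcal/mol, 0.2 kcal/mol away, inside the margin; if the 2.6 kcal/mol is left out, the gap comes to 2.8 kcal/mol.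

How often such an estimate holds was counted on some computed cases of the class; for further cases it may hold less often.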